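`C[S@:1](=[O:3])[C@@:4](C)(Cc1c(F)c(F)c(F)c(F)c1F)[CH3:7]`

In the reactant `C[S@](=O)C(C)(C)Cc1c(F)c(F)c(F)c(F)c1F`, sulfur S1 bears a methyl group and oxygen O3, which is drawn with a double bond to it, and its third partner is C4. C4 carries three carbon substituents: an unlabelled methyl group, the methyl carbon C7, and a methylene group that links it to a pentafluorophenyl ring. C7 holds three hydrogens, and H7 is the one among them that moves. The case under discussion is the following reaction as drawn: `C[S@:1](=[O:3])[C@@:4](C)(Cc1c(F)c(F)c(F)c(F)c1F)[CH3:7]>>C[S:1][OH:3].C[C:4](Cc1c(F)c(F)c(F)c(F)c1F)=[CH2:7]`. As drawn, from left to right, this step is a sulfoxide syn elimination.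

The reacting atoms form a connected chain in the reactant: O3 on S1, S1 on C4, C4 on C7, with H7 at the C7 end. S1 is drawn with a defined configuration there. Two molecules stand on the product side. One is `C[S:1][OH:3]`, in which S1 has two neighbours, a methyl group and O3, and the link between sulfur and oxygen is drawn as a single bond. The other is `[CH2:7]=[C:4](C)Cc1c(F)c(F)c(F)c(F)c1F`, in which C4 bears a methyl group and the methylene group with the pentafluorophenyl ring, and C7 is a terminal methylene carbon. H7 passes from C7 to O3: H7-O3 is the new bond, and H7-C7 is lost. C4-S1 breaks, which separates the sulfur-containing molecule from the carbon framework. C7-C4 rises to a double bond.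

Electronic energies in the gas phase are used throughout; the geometries come from B3LYP-D3(BJ)/def2-SVP and stay the same at both levels; reaction energies are differences between the separate, relaxed molecules of the two sides. This step's reaction energy reads 13.6 kcal/mol at B3LYP-D3(BJ)/def2-SVP and 18.6 kcal/mol at ωB97M-V/def2-TZVP: a shift of +5.0 kcal/mol. In this class, with 87 steps counted, shifts run from +4.6 kcal/mol to +7.3 kcal/mol in eight cases of ten, with a median of +6.2 kcal/mol; among those counted, this step lies inside that span. For a further step of this class, its reaction energy at B3LYP-D3(BJ)/def2-SVP plus 6.2 kcal/mol stands for the one at ωB97M-V/def2-TZVP, usually to within 1.6 kcal/mol (how far that span reaches from its median); the margin tells how well the one level can stand in for the other in this class, not how accurate either is. On this step: 13.6 kcal/mol plus 6.2 kcal/mol gives 19.8 kcal/mol; the calculation at ωB97M-V/def2-TZVP has 18.6 kcal/mol, a gap of 1.2 kcal/mol, inside the margin.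

How often such an estimate holds was counted on some computed cases of the class; for further cases it may hold less often.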